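As drawn, the reaction `COC(OC)/[CH:9]=[S+:3]/[O-:1].CC(=O)[C:2]#[CH:6]>>COC(OC)[C@H:9]1[S:3][O:1][C:2](C(C)=O)=[CH:6]1` places a dimethoxymethyl group and an acetyl group directly on its reacting atoms. In `COC(/[CH:9]=[S+:3]/[O-:1])OC`, C9 carries one hydrogen and the dimethoxymethyl group, whose carbon holds two methoxy groups and stands next to the reacting atom. C9 is joined by a double bond to S3, which bears a formal positive charge, and S3 is joined by a single bond to O1, which bears a formal negative charge. In `[CH:6]#[C:2]C(C)=O`, a triple bond joins C2 and C6. C6 is the end of the chain and carries one hydrogen, while C2 carries the acetyl group, whose carbonyl carbon stands next to the reacting atom. The drawing thus offers a chain of three atoms, C9, S3 and O1, and a unit of two atoms, C2 and C6. The product `COC(OC)[C@@H:9]1[CH:6]=[C:2](C(C)=O)[O:1][S:3]1` shows which end goes to which. It holds a ring of five atoms, running C9, S3, O1, C2, C6 and back to C9. Two new bonds link the partners: C9-C6 forms, joining the carbon with the dimethoxymethyl group to the end carbon of the triple bond, and O1-C2 forms, joining the oxygen to the carbon with the acetyl group. C9-S3 drops to a single bond, and C6-C2 drops to a double bond inside the ring. The formal charges on S3 and O1 are gone in the product, where S3 has two single bonds, one to C9 and one to O1. C9 now has four single bonds and is drawn as a stereocentre, while the acetyl group stays on C2 and the hydrogen on C6. The methoxy groups and the acetyl carbonyl are drawn alike on both sides. How high is the barrier to this ring closure?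

Each number in a solvent rests on single points at the gas-phase geometries, in electronic energy at B3LYP-D3(BJ)/def2-SVP, and is set against the gas phase; the barrier is counted from the complex of the two partners; up to 0.5 kcal/mol counts as about the same. The calculation finds a barrier of 13.3 kcal/mol in the gas phase. Acetonitrile lowers the barrier by 0.6 kcal/mol in the conductor-like model and lowers it by 1.3 kcal/mol in SMD. Toluene lowers the barrier by 0.3 kcal/mol in the conductor-like model and lowers it by 1.1 kcal/mol in SMD: the first counts as about the same as in the gas phase. Acetonitrile and toluene leave the barrier about where the other does, 0.3 kcal/mol apart, both in the conductor-like model. Charges are IAO charges. The labelled atoms are the carbon C9, the sulfur S3 and the oxygen O1 of one partner and the triple-bonded carbons C2 and C6 of the other; at these atoms C9-C6 forms, O1-C2 forms, C9-S3 drops to a single bond, C6-C2 drops to a double bond, and S3-O1 is drawn as a single bond on both sides. Signs aside, the labelled atoms bear 0.37 e less charge at the transition state than at the reactant end of the path. Of every 100 steps computed alike whose labelled atoms bear over 0.10 e less charge, signs aside, at the transition state, acetonitrile in the conductor-like model lowers the barrier in 31, leaves it about the same in 36 and raises it in 33: this step is one of the 31 with the lower barrier; in SMD acetonitrile lowers this step's barrier. B3LYP-D3(BJ)/def2-SVP puts this step's gas-phase barrier too low: on the same geometries ωB97M-V/def2-TZVP gives 21.1 kcal/mol.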